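`[N-:5]=[N+:9]=[O:7].COC(C[C:1]#[CH:2])OC`

O7-C2 and N5-C1 are the bonds to make in `[N-:5]=[N+:9]=[O:7].COC(C[C:1]#[CH:2])OC>>COC(C[c:1]1[n:5][n:9][o:7][cH:2]1)OC`, and none is drawn breaking. The step drawn here, read from left to right, is a 1,3-dipolar cycloaddition of nitrous oxide to an alkyne. Nitrous oxide is drawn as a chain of three atoms: N5 at one end with a formal negative charge, N9 in the middle with a formal positive charge, and O7 at the other end with no formal charge, with a double bond on each side of N9. The alkyne is a terminal one. C2 carries the hydrogen, and C1 carries a methylene group, which is joined to a carbon bearing two methoxy groups and a hydrogen. O7 bonds to C2, the hydrogen-bearing end of the alkyne, and N5 bonds to C1, the end with the methylene group. The product is a five-membered ring running C1, N5, N9, O7, C2, and it is drawn with no formal charges. C2-C1, the triple bond of the alkyne, is a ring bond there. Every barrier is taken from the separated molecules; every structure stays as optimised in the gas phase; a solvent model changes the energy alone; the level is B3LYP-D3(BJ)/def2-SVP throughout, and the kind of energy is electronic. For this step a barrier of 25.2 kcal/mol in a conductor-like polarizable continuum model of acetonitrile stands beside one of 24.1 kcal/mol in the SMD (solvation model based on density) continuum model of acetonitrile: a change of -1.1 kcal/mol. Looking at all 99 counted steps of this class, the median shift of the barrier is -1.1 kcal/mol; eight of ten lie between -1.2 kcal/mol and -0.7 kcal/mol; this step belongs to those counted and lies within that span. Turning to a further step of this class, the estimate of the barrier in the SMD model of acetonitrile is the value in the conductor-like model of acetonitrile less 1.1 kcal/mol; the margin on that is 0.4 kcal/mol, the farthest that the span runs from its median; such a margin leaves each model's own error aside. Put to this step, the rule gives 25.2 kcal/mol less 1.1 kcal/mol, or 24.1 kcal/mol: to the tenth the barrier computed in the SMD model of acetonitrile; with nothing taken off the gap would be 1.1 kcal/mol.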